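In `[CH:3]#[N+:1][CH2-:9].CC(=O)OC[C:6]#[C:8]C>>CC(=O)OC[C:6]1=[C:8](C)[CH:3]=[N:1][CH2:9]1`, the bonds to be made are C3-C8 and C9-C6, and none is to be broken.

As drawn, from left to right, this step is a 1,3-dipolar cycloaddition of a nitrile ylide to an alkyne.

What are the two molecules on the left? One, `[CH:3]#[N+:1][CH2-:9]`, is the nitrile ylide. It carries a formal positive charge on N1 and a formal negative charge on C9, its methylene end; C3, its other end, bears one hydrogen. The other, `C[C:8]#[C:6]COC(C)=O`, is the alkyne, and C6 and C8 are its two triple-bonded carbons.

What sits on those alkyne carbons? C8 bears a methyl group. C6 bears a methylene group that ties it to the oxygen of an acetate ester.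

Which end of the ylide meets which alkyne carbon? The end with the hydrogen meets the carbon with the methyl group, and the methylene end meets the carbon with the ester arm.

What stands on the right? The product, `CC(=O)OCC1=C(C)C=NC1`, is one neutral molecule, and it holds a five-membered ring with one nitrogen in it.

What has become of the multiple bonds? C8-C6, a triple bond on the left, is a double bond in the ring. The carbon-nitrogen triple bond of the ylide is the ring's carbon-nitrogen double bond, and the formal charges are gone.

Throughout this class two molecules become one; a single level serves throughout, B3LYP-D3(BJ)/def2-SVP in the gas phase, for geometries and harmonic frequencies too; each reaction energy is the difference between the separate, relaxed molecules of the two sides: what the product side has, less what the reactant side has.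

This step has an electronic reaction energy of -93.2 kcal/mol; with zero-point energy it stands at -86.8 kcal/mol: a correction of +6.4 kcal/mol.

Zero-point energy is what vibrations hold even at absolute zero; two molecules end as one, so free motion has turned into further vibrations, and the product side holds more zero-point energy.

Whatever the class, over 22,029 computed steps in which two molecules become one, the largest with 28 non-hydrogen atoms, the corrections centre on a median of +4.5 kcal/mol, with four in five between +3.4 kcal/mol and +5.6 kcal/mol; for a similar step of a class not counted here: add 4.5 kcal/mol to its electronic reaction energy; margin 1.1 kcal/mol. That margin comes from the classes counted, most of them cycloadditions, and holds less often outside them.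

+5.7 kcal/mol is the median correction of 296 counted steps of this one class; four in five of them lie from +5.4 kcal/mol to +6.4 kcal/mol; this step lies at the upper end of that range.

The class's rule gives a further step's reaction energy with zero-point energy as its electronic reaction energy plus 5.7 kcal/mol, give or take 0.7 kcal/mol, that range's farthest reach from its median; a margin here is on the correction alone, not on the reaction energy's own accuracy.

On this step, by the count of molecules alone, -93.2 kcal/mol plus 4.5 kcal/mol gives -88.7 kcal/mol, 1.9 kcal/mol from the computed -86.8 kcal/mol: outside the count's margin of 1.1 kcal/mol.

The class's rule, worked likewise: -93.2 kcal/mol plus 5.7 kcal/mol gives -87.5 kcal/mol, 0.7 kcal/mol from the computed -86.8 kcal/mol, inside the class's margin of 0.7 kcal/mol; on this step the class's rule is the closer of the two.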